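`Cl[C:6]([CH:2]=[CH2:3])=[CH2:7].O=C1OC[CH:4]=[CH:9]1`

Two new carbon-carbon bonds have to be made here: C3-C9 forms and C7-C4 forms. No bond is broken outright. Within the diene `Cl[C:6]([CH:2]=[CH2:3])=[CH2:7]`, C3-C2 drops to a single bond and C6-C7 drops to a single bond, while C2-C6 rises to a double bond. In the second molecule, `O=C1OC[CH:4]=[CH:9]1`, C9-C4 drops to a single bond. C6 carries the chlorine and keeps it. C9 sits next to the carbonyl carbon of the lactone, and C4 next to the ring methylene group that is bound to oxygen. The product `O=C1OC[C@H:4]2[CH2:7][C:6](Cl)=[CH:2][CH2:3][C@@H:9]12` has a new cyclohexene ring joined to the lactone ring along C4 and C9.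

At the saddle point the reacting atoms C2, C3, C9, C4, C7 and C6 make a ring of six atoms, and the approach is endo. The saddle point and the minima on both sides were optimised at B3LYP-D3(BJ)/def2-SVP in the gas phase. Every other level named below is a single point on those geometries.

For somebody who wants to quote a barrier for this cycloaddition, the open questions are practical ones. How high is the climb at the geometry's own level? What does each of the other levels do to that number? One convention is needed beforehand: barriers are counted from the separated molecules; unless something else is named they are given in electronic energy, in the gas phase, at B3LYP-D3(BJ)/def2-SVP.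

The shifts are taken with the geometry's own density functional kept and the basis set exchanged. On this saddle point, going from B3LYP-D3(BJ)/def2-SVP to B3LYP-D3(BJ)/6-31G(d)//B3LYP-D3(BJ)/def2-SVP, in electronic energy in the gas phase, moves the barrier, counted from the separated molecules, by 0.0 kcal/mol, which counts as about the same. With the triple-zeta set in its place, going from B3LYP-D3(BJ)/def2-SVP to B3LYP-D3(BJ)/def2-TZVP//B3LYP-D3(BJ)/def2-SVP, in electronic energy in the gas phase, raises the barrier, counted from the separated molecules, by 4.5 kcal/mol.

Next the starting basis set is kept and the density functional is exchanged. Here going from B3LYP-D3(BJ)/def2-SVP to PBE0-D3(BJ)/def2-SVP//B3LYP-D3(BJ)/def2-SVP, in electronic energy in the gas phase, lowers the barrier, counted from the separated molecules, by 1.5 kcal/mol. For the range-separated alternative, going from B3LYP-D3(BJ)/def2-SVP to ωB97X-D/def2-SVP//B3LYP-D3(BJ)/def2-SVP, in electronic energy in the gas phase, raises the barrier, counted from the separated molecules, by 4.1 kcal/mol. The remaining level differs from the starting one in both respects, and going from B3LYP-D3(BJ)/def2-SVP to ωB97X-D/6-311+G(d,p)//B3LYP-D3(BJ)/def2-SVP, in electronic energy in the gas phase, raises the barrier, counted from the separated molecules, by 6.4 kcal/mol.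

What are the barriers themselves? As computed, on the geometries optimised at B3LYP-D3(BJ)/def2-SVP, the saddle point's and those of the minima on both sides, the barrier in electronic energy above the separated molecules in the gas phase comes to 12.5 kcal/mol at B3LYP-D3(BJ)/def2-SVP, 12.5 kcal/mol at B3LYP-D3(BJ)/6-31G(d), 17.0 kcal/mol at B3LYP-D3(BJ)/def2-TZVP, 11.0 kcal/mol at PBE0-D3(BJ)/def2-SVP, 18.9 kcal/mol at ωB97X-D/6-311+G(d,p) and 16.6 kcal/mol at ωB97X-D/def2-SVP.

What does the ring closure give back? The geometry's own level yields a -44.9 kcal/mol reaction energy in electronic energy between the separate, relaxed molecules of the two sides at B3LYP-D3(BJ)/def2-SVP in the gas phase. The single point with the other double-zeta set yields a -44.7 kcal/mol reaction energy in electronic energy between the separate, relaxed molecules of the two sides at B3LYP-D3(BJ)/6-31G(d)//B3LYP-D3(BJ)/def2-SVP in the gas phase. With the triple-zeta set the calculation arrives at a -36.5 kcal/mol reaction energy in electronic energy between the separate, relaxed molecules of the two sides at B3LYP-D3(BJ)/def2-TZVP//B3LYP-D3(BJ)/def2-SVP in the gas phase.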